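Look at what the forecaster had on its desk, and what it lacked. It saw the structures, the bonds that change, the level and the medium, and the numbers of the calculation stayed hidden from it. You get the same view now: `[CH:9]#[N+:3][NH-:1].CC(=O)OC[C:6]1=[CH:2]CCC1>>CC(=O)OC[C@@:6]12CCC[C@@H:2]1[CH:9]=[N:3][NH:1]2`. The step drawn here, read from left to right, is a 1,3-dipolar cycloaddition of a nitrile imine to an alkene. Partner A is `[CH:9]#[N+:3][NH-:1]`, which bears N1, N3 and C9, and partner B is `CC(=O)OC[C:6]1=[CH:2]CCC1`, which bears C2 and C6.

Read the structures before you reason. Partner A is a chain of three heavy atoms, with C9 at one end, N3 in the middle and N1 at the other end. As drawn, N3 carries a formal plus charge and N1 a formal minus charge, and both C9 and N1 bear a hydrogen. Partner B is a five-membered carbon ring with a double bond between C2 and C6. C2 bears a hydrogen, and C6 bears a methylene group that leads on to the ester group. Which bonds must form? Two of them: C9-C2 and N1-C6. C2-C6 drops to a single bond, and C6 becomes a quaternary centre. The atoms C2, C6, N1, N3 and C9 close a new five-membered ring, and the product keeps a double bond between C9 and N3.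

So what would somebody reason from this alone? The forecaster reasoned that a nitrile imine with no stabilising aryl groups should be a reactive partner with a low intrinsic barrier. It thought the extra substitution on C6 would add a little to that barrier, and it judged that the alkyl groups would help a little by raising the alkene's donor orbital.

And the two new bonds? The forecaster expected C9-C2 to be the more advanced one and N1-C6 to be noticeably longer at the transition state. It reasoned that the dipole carbon meeting C2 would give the strongest frontier orbital interaction and the least hindered approach. For the overall look, the forecaster expected an early transition state, because it pictured a strongly exothermic cycloaddition of a highly reactive dipole.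

Now we turn to the calculation, and here the level is M06-2X/def2-TZVP//B3LYP-D3(BJ)/def2-SVP in the gas phase, energies are told in electronic energy and a barrier is measured from the complex of the two partners, save where something else is named. Start at the two ends of the path, where the calculation has a -60.3 kcal/mol reaction energy between the minima at the two ends of the path, in electronic energy at M06-2X/def2-TZVP//B3LYP-D3(BJ)/def2-SVP in the gas phase.

How high is the climb between them? In the calculation, keeping the structures of the saddle point and of the minima on both sides as B3LYP-D3(BJ)/def2-SVP gave them, the barrier in electronic energy above the complex of the two partners in the gas phase is 12.0 kcal/mol at B3LYP-D3(BJ)/def2-SVP, 10.9 kcal/mol at B3LYP-D3(BJ)/6-31G(d), 14.2 kcal/mol at ωB97M-V/def2-TZVP, 14.6 kcal/mol at ωB97X-D/def2-SVP and 15.3 kcal/mol at M06-2X/def2-TZVP. The blind forecast of 11.5 kcal/mol for the barrier in electronic energy above the complex of the two partners at M06-2X/def2-TZVP//B3LYP-D3(BJ)/def2-SVP in the gas phase lies 3.8 kcal/mol under the calculated value.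

What does the saddle point look like? The path runs in one stage, and the optimised structure has a single imaginary frequency of 416i cm-1. You can ask what moves in that mode: of the stretching of the two forming bonds in the imaginary mode, C9-C2 makes up 64%.

Now take the new bonds one at a time. The optimised saddle point has C9-C2 at 2.31 Å at the transition state. The forecast of 2.18 Å for C9-C2 is 0.13 Å shorter than the calculated value and counts as a hit. The second forming bond stands at N1-C6 at 2.41 Å. The forecast of 2.52 Å for N1-C6 is 0.11 Å longer than the calculated value and counts as a hit. For scale, compare C9-C2 at 1.51 Å at the product end of the path and N1-C6 at 1.48 Å.

What does it cost to bend each partner into shape? The electronic distortion energy of partner B at B3LYP-D3(BJ)/def2-SVP in the gas phase, 6.3 kcal/mol, is smaller than that of partner A, 11.9 kcal/mol. Against that cost stands an electronic interaction energy of -17.7 kcal/mol between the two distorted partners at the transition state at B3LYP-D3(BJ)/def2-SVP in the gas phase.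

Next, the orbital energies of the two partners. The gap from the HOMO of partner B to the LUMO of partner A at B3LYP-D3(BJ)/def2-SVP, 5.8 eV, is smaller than the gap from the HOMO of partner A to the LUMO of partner B at B3LYP-D3(BJ)/def2-SVP, 6.8 eV.

How far have the bonds come? For that you need a measure, and by bond order is meant the Wiberg bond order in the IAO basis, by charge the IAO charge, at B3LYP-D3(BJ)/def2-SVP. The forming bonds show C9-C2 with a bond order of 0.27 at the transition state and N1-C6 with a bond order of 0.22. Inside partner A stand C9-N3 with a bond order of 2.12 and N3-N1 with a bond order of 1.49. Inside partner B stands C2-C6 with a bond order of 1.59. And the charge on each partner? The computed structure has a net charge of 0.00 e on partner A at the transition state and a net charge of 0.00 e on partner B at the transition state.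

Put the bond orders on a scale from start to finish. C9-C2 has made 27% of its change in bond order at the transition state, and N1-C6 has made 23% of its change in bond order. At the transition state, C9-C2 and N1-C6 are about equally far along. On average the two forming bonds stand at 25% of their change in bond order at the transition state. The blind forecast that the transition state would be early holds: this is an early transition state.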